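Which bonds have to be made, and which broken, in `COC(=O)[c:6]1[n:11][n:4][cH:1][n:9][n:2]1.c1csc([C:10]#[CH:5])c1>>COC(=O)[C@:6]12[N:11]=[N:4][C@H:1]([N:9]=[N:2]1)[CH:5]=[C:10]2c1cccs1`? The step drawn here, read from left to right, is a Diels-Alder reaction of an azine with an alkyne. Two bonds form, C6-C10 and C1-C5, and no bond of the drawing breaks outright. The azine is a six-membered ring of four nitrogens and two carbons, running C6, N11, N4, C1, N9, N2. What sits on its two carbons? C6 carries a methyl ester group, attached through the carbonyl carbon, and C1 carries a hydrogen. The alkyne is a terminal one: C5 carries a hydrogen, and C10 carries a thiophene ring, attached at a ring carbon next to the sulfur. What happens to the bonds around these atoms? C6-N2, C6-N11, N9-C1 and N4-C1 each drop to a single bond, N2-N9 and N11-N4 each rise to a double bond, and C10-C5, a triple bond in the alkyne, drops to a double bond. What is new in the product? You now have a bicyclic cage of eight atoms, with C6 and C1 as bridgeheads linked by three bridges of two atoms each: N11 and N4, N2 and N9, C10 and C5. C6 now bears the ester group, N2, N11 and C10, while C1 bears its hydrogen, N4, N9 and C5. Geometries from B3LYP-D3(BJ)/def2-SVP; on them electronic energies in the gas phase, barriers from the separated molecules. The barrier of this step: 6.2 kcal/mol at B3LYP-D3(BJ)/def2-SVP; 9.6 kcal/mol at B3LYP-D3(BJ)/def2-TZVP; the move, +3.4 kcal/mol. For that change the class's median is +3.0 kcal/mol over 182 steps computed alike; eight of ten lie between +2.5 kcal/mol and +4.0 kcal/mol; this step lies inside that span. For a next step computed alike expect the barrier at B3LYP-D3(BJ)/def2-TZVP within 1.0 kcal/mol of its barrier at B3LYP-D3(BJ)/def2-SVP plus the class's median: it held in eight of ten or more of these steps. Left as they are, this step's two barriers are 3.4 kcal/mol apart; the sum with the median is 9.2 kcal/mol, 0.4 kcal/mol the distance left: within the allowance. This step is one of the 182 steps counted.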